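`O=[C:7]1[CH2:3]/[C:5](=C\OC(F)(F)F)[O:9]1>>O=[C:7]=[O:9].FC(F)(F)OC=[C:5]=[CH2:3]`

`C[Si](C)(C)C/C=[C:5]1\[CH2:3][C:7](=O)[O:9]1>>C[Si](C)(C)CC=[C:5]=[CH2:3].O=[C:7]=[O:9]`

Read from left to right, both reactions drawn here are of one class: each is a loss of carbon dioxide from a 4-alkylidene beta-lactone to an allene.

Same in both the trifluoromethoxy member and the (trimethylsilyl)methyl member: the core and the bonds that change. Each reactant is a four-membered lactone ring with an exocyclic double bond. Going round the ring: C7, the carbonyl carbon; C3, a methylene carbon; C5, an alkene carbon; O9, the ring oxygen, bonded to both C5 and C7. The exocyclic double bond joins C5 to an unlabelled carbon that carries one hydrogen and the substituent.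

Two bonds break, C3-C7 and O9-C5, and that opens the ring into two products. C3-C5 rises to a double bond. C7-O9 rises to a double bond. C7 leaves with its two oxygens as carbon dioxide. C3, C5 and the unlabelled carbon remain as an allene, with C3 as the methylene end and C5 in the middle.

The one group that is changed sits on the unlabelled carbon, next to C5, an atom that loses a bond. In the trifluoromethoxy member it is attached through oxygen, which carries a carbon with three fluorines. In the (trimethylsilyl)methyl member it is attached through a methylene carbon, which carries a silicon with three methyl groups.

No structure is optimised anew for the other kind of energy: geometries and harmonic frequencies are those of B3LYP-D3(BJ)/def2-SVP; gaps of 1.0 kcal/mol or less are left uncalled; for either member a barrier is the height above the reactant at its lowest located minimum; the level B3LYP-D3(BJ)/def2-SVP and the gas phase apply to every barrier here; the free energies are for 298.15 K, each molecule taken as an ideal gas at 1 atm.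

The trifluoromethoxy member's barrier stands at 52.3 kcal/mol and the (trimethylsilyl)methyl member's at 46.5 kcal/mol in electronic energy: the (trimethylsilyl)methyl member has the lower barrier, by 5.8 kcal/mol.

In free energy, the trifluoromethoxy member has a barrier of 48.8 kcal/mol and the (trimethylsilyl)methyl member one of 42.3 kcal/mol; the gap is 6.5 kcal/mol, and the lower barrier is the (trimethylsilyl)methyl member's.

The trifluoromethoxy member's barrier moves by -3.5 kcal/mol from electronic energy to free energy, the (trimethylsilyl)methyl member's by -4.2 kcal/mol; the (trimethylsilyl)methyl member's barrier less the trifluoromethoxy member's makes a gap of -5.8 kcal/mol before the change and of -6.5 kcal/mol after, a move of 0.7 kcal/mol.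

Over 59 counted pairs, made of 50 reactions of this class, by size, the median move is 4.0 kcal/mol for a barrier and 0.6 kcal/mol for a gap, and eight gaps of ten move by 0.8 kcal/mol or less; where the gap is called in electronic energy, in 42 pairs, the order holds in free energy in 38, turns in none and is too close to call in 4; this pair is among those counted.

With a further pair of the class in view, the gap in electronic energy carries over to free energy as it is, within 0.8 kcal/mol in eight cases of ten; against a gap's 0.6 kcal/mol, a barrier's own median move is 4.0 kcal/mol: twice as much or more; these numbers leave aside how near the harmonic treatment comes to the truth.

Worked on this pair: a move of 0.7 kcal/mol, within the allowance of 0.8 kcal/mol; the pair's order holds: the (trimethylsilyl)methyl member has the lower barrier in electronic energy and in free energy.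

How often such an estimate holds was counted on some computed cases of the class; for further cases it may hold less often.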